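Our step goes on the board, and we begin with its two bonds: `[Pd+:3](<-[OH:4][B-:1]1(OCCO1)[c:5]1ccc(cc1)F)([c:2]1nc(c(=O)n(CC(C)C)c1-c1c(F)cccc1F)-c1nccs1)<-[P:6](C(C)(C)C)(C(C)(C)C)C>>[Pd:3](<-[OH:4][B:1]1OCCO1)([c:5]1ccc(cc1)F)(<-[P:6](C(C)(C)C)(C(C)(C)C)C)[c:2]1nc(-c2nccs2)c(=O)n(CC(C)C)c1-c1c(F)cccc1F`. Pd3-C5 forms and C5-B1 breaks. What happens here is an aryl transfer from boron to palladium (a transmetalation). On palladium we read C2 of a pyrazinone ring, which also carries a thiazole, an isobutyl group on nitrogen and a difluorophenyl group, and we read the hydroxyl oxygen O4 and P6 as well. P6 belongs to di-tert-butylmethylphosphine. Boron B1 holds O4, the two oxygens of a glycol ring and C5 of a fluorophenyl ring, with the fluorine para to C5. The drawing leaves it out, but C5 bridges B1 and Pd3 from the start. OrbMol v2 (a neural network potential) gave structures and energies.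

The forecaster, shown only the drawing, saw an internal ion pair, positive at Pd3 and negative at B1, held together by the hydroxyl bridge through O4. It noted that the ipso carbon C5 already rested against Pd3 opposite P6, so little reorganisation seemed necessary, and that the para fluorine only slightly dulled the nucleophilicity of the aryl group. It pictured the ring sliding from boron onto palladium while B1 flattened from tetrahedral to trigonal, with O4 staying opposite C2 and the electron-poor heteroaryl group keeping the metal electrophilic. The bulky phosphine crowded the metal, the forecaster reasoned, yet its place was already fixed, and its strong donation across the metal would keep the forming bond somewhat long at the transition state. Cancelling charges promised a clearly downhill step, hence an early-to-middle saddle point. The existing contact removed much of the usual cost, the strained ring of Pd3, O4, B1 and C5 added some back, and the forecaster settled on a modest barrier, with the forming bond still longer than its final value and the breaking bond partly stretched.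

Now we turn to the calculation. The scale is gas-phase electronic energy, from the starting minimum. The path crosses a saddle point 11.6 kcal/mol above the start. The path started from one starting conformer. The guess for the barrier, 9.0 kcal/mol, came out 2.6 kcal/mol too low. The end minus the start comes to 0.4 kcal/mol, and the two count as level. The guess of a clearly downhill step did not hold at this level of theory.

We follow the migrating ring next. Pd3-C5 moves from 2.37 Å at the start to 2.15 Å in the transition state and to 2.05 Å at the end. On the forming bond at the saddle point the forecaster named 2.28 Å, which is 0.13 Å too long. C5-B1 goes from 1.64 Å at the start to 2.05 Å at the transition state. The forecast of 1.82 Å for the breaking bond at the saddle point proved 0.23 Å too short. At the transition state the four atoms on Pd3 pair off, C5 across from P6 and O4 across from C2. The angle C2-Pd3-C5 reads 87° at the transition state, against 102° at the start and 85° at the end. At the start Pd3-O4 is 2.12 Å, at the transition state 2.16 Å. We then look at what stays behind on boron. At the start B1-O4 is 1.56 Å, at the saddle point 1.45 Å, at the end 1.38 Å. The total of the angles between the oxygens at B1 moves from 324° through 344° at the saddle to 360°. The potential stands in for ωB97M-V with def2-TZVPD. Pd3-C2 is 1.98 Å at all three points. The remaining steps of the cycle were not computed.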